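I take the step as drawn: `Clc1ccc(/[CH:1]=[CH:7]\[CH:2]=[CH:8]/[CH:5]=[CH2:9])cc1>>Clc1ccc([C@@H:1]2[CH2:9][CH:5]=[CH:8][CH:2]=[CH:7]2)cc1`. C1 carries the para-chlorophenyl ring. The chlorine stands para to the chain. C9 is a bare methylene end. C7 and C5, the atoms next to those two ends, carry only hydrogen. So the chain runs C1, C7, C2, C8, C5, C9, and its two ends meet. C9-C1 forms. C7-C1, C8-C2 and C9-C5 each drop to a single bond. C5-C8 and C2-C7 each rise to a double bond. The product ring holds six carbons.

As drawn, from left to right, this step is a 6 pi electrocyclic ring closure.

What would one expect from these structures? The forecaster reasoned that a triene would gain from turning three double bonds into two plus a new sigma bond. It thought the aryl ring was conjugated with the chain in the reactant. It reasoned that this conjugation would be lost once C1 was saturated. The closure should stay exothermic but should give less than an unsubstituted triene would. The forecaster also reasoned that the aryl group would add to the barrier. It thought the aryl conjugation would be partly given up while C9-C1 was only forming.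

Now I need a convention before any number. Unless the sentence names something else, read every energy as electronic energy at ωB97M-V/def2-TZVP on geometries from B3LYP-D3(BJ)/def2-SVP in the gas phase and every barrier as measured from the reactant at its lowest located minimum.

I begin with the bare climb. The calculation finds a 32.6 kcal/mol barrier in electronic energy above the reactant at its lowest located minimum at ωB97M-V/def2-TZVP//B3LYP-D3(BJ)/def2-SVP in the gas phase. The blind forecast of 30.0 kcal/mol for the barrier in electronic energy above the reactant at its lowest located minimum at ωB97M-V/def2-TZVP//B3LYP-D3(BJ)/def2-SVP in the gas phase was 2.6 kcal/mol too low.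

I move on through the kinds of energy. First comes a 32.0 kcal/mol barrier in electronic energy with zero-point energy above the reactant at its lowest located minimum at ωB97M-V/def2-TZVP//B3LYP-D3(BJ)/def2-SVP in the gas phase. Going from electronic energy to enthalpy at B3LYP-D3(BJ)/def2-SVP in the gas phase lowers the barrier, counted from the reactant at its lowest located minimum, by 1.3 kcal/mol.

The free energy of activation is the difference in Gibbs free energy between the saddle point and the reactant, the quantity that enters the rate of the step. I write down a 33.3 kcal/mol barrier in free energy (harmonic, 1 atm) above the reactant at its lowest located minimum at ωB97M-V/def2-TZVP//B3LYP-D3(BJ)/def2-SVP in the gas phase. The low modes get their own treatment in a 33.0 kcal/mol barrier in free energy (low modes after Grimme, 1 atm) above the reactant at its lowest located minimum at ωB97M-V/def2-TZVP//B3LYP-D3(BJ)/def2-SVP in the gas phase. The standard state is the last switch. The harmonic count carries a 33.3 kcal/mol barrier in free energy (harmonic, 1 M) above the reactant at its lowest located minimum at ωB97M-V/def2-TZVP//B3LYP-D3(BJ)/def2-SVP in the gas phase. The low-mode count carries a 33.0 kcal/mol barrier in free energy (low modes after Grimme, 1 M) above the reactant at its lowest located minimum at ωB97M-V/def2-TZVP//B3LYP-D3(BJ)/def2-SVP in the gas phase.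

Where does the count start? The path itself begins at a minimum of its own. That zero carries a 25.7 kcal/mol barrier in electronic energy above the minimum at the reactant end of the path at ωB97M-V/def2-TZVP//B3LYP-D3(BJ)/def2-SVP in the gas phase.

Where does the step lead? The closure has a reaction energy that comes to -18.0 kcal/mol in electronic energy between the reactant and the product, each at its lowest located minimum at ωB97M-V/def2-TZVP//B3LYP-D3(BJ)/def2-SVP in the gas phase. The blind forecast of -13.0 kcal/mol for the reaction energy in electronic energy between the reactant and the product, each at its lowest located minimum at ωB97M-V/def2-TZVP//B3LYP-D3(BJ)/def2-SVP in the gas phase was 5.0 kcal/mol too high. The two ends give a reaction energy that comes to -24.9 kcal/mol in electronic energy between the minima at the two ends of the path at ωB97M-V/def2-TZVP//B3LYP-D3(BJ)/def2-SVP in the gas phase. They also give a reaction energy that comes to -20.1 kcal/mol in electronic energy between the minima at the two ends of the path at B3LYP-D3(BJ)/def2-SVP in the gas phase.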